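The bond to make in `c1cc(-c2cc[n:1][c:4]([N:2]=[N+:6]=[N-:8])c2)co1>>c1cc(-c2cc[n:1]3[n:8][n:6][n:2][c:4]3c2)co1` is N1-N8, and no bond has to break. N1 is the ring nitrogen and N8 is the far end of the azide. The azide hangs on C4 through N2, and C4 is the ring carbon next to N1. So the chain N1, C4, N2, N6, N8 already links the two atoms that have to meet, and one new bond closes it into a ring. Drawn with a single line in the azide, C4-N2 gains double-bond character in the new ring.

Count the neighbours. In the reactant N1 has two, both ring carbons, and N8 has one, namely N6. In the product N1 has three and N8 has two. The azide as drawn carries a formal plus on N6 and a formal minus on N8, while the product as drawn carries no formal charges. The product has a five-membered ring of four nitrogens and one carbon, fused to the six-membered ring that holds N1.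

For a synthetic chemist this is a plain isomerisation: nothing comes in, nothing leaves, and all three azide nitrogens stay in the molecule. The five-membered oxygen ring stands on the carbon across the six-membered ring from N1, attached through a carbon that is not next to its oxygen. None of its bonds is among those that change.

How high is the barrier to closing this ring?

Energies are electronic, at B3LYP-D3(BJ)/def2-SVP; the barrier is counted from the minimum at the reactant end of the path; each number in a solvent rests on single points at the gas-phase geometries and is set against the gas phase; 0.5 kcal/mol or less counts as about the same.

The calculation gives this ring closure a barrier of 20.4 kcal/mol in the gas phase.

The two ends of that path are the open azide and the closed tetrazole ring.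

Acetonitrile lowers the barrier by 1.4 kcal/mol in the conductor-like model and lowers it by 2.2 kcal/mol in SMD.

Toluene lowers the barrier by 0.7 kcal/mol in the conductor-like model and lowers it by 1.4 kcal/mol in SMD.

Acetonitrile leaves the barrier 0.7 kcal/mol below where toluene leaves it, both in the conductor-like model.

The charges are IAO charges.

The labelled atoms are N1, the ring nitrogen, C4, the ring carbon bearing the azide, and N2, N6 and N8, the three azide nitrogens counted outward from C4; the bonds that change at them are N1-N8, C4-N2 and N6-N8.

The labelled atoms bear 0.36 e less charge, whatever its sign, at the transition state than at the reactant end of the path.

Take 100 steps computed alike whose labelled atoms bear over 0.10 e less charge, signs aside, at the transition state: acetonitrile in the conductor-like model lowers the barrier in 31 of them, leaves it about the same in 35 and raises it in 34; this step is among the 31 with the lower barrier; in SMD acetonitrile lowers this step's barrier.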